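What the forecaster could see in this case was the structures, the bonds that change, the level, the medium and the question asked. What it could not see was any number of the calculation: how much energy either partner would spend, how far either bond would have moved at the saddle point, or where the charge would sit. The reaction as drawn is `CCOC(=O)C[S:1]C.COC[CH2:2][Br:6]>>CCOC(=O)C[S@+:1](C)[CH2:2]COC.[Br-:6]`. The step drawn here, read from left to right, is a bimolecular alkylation of a sulfide by an alkyl halide to a sulfonium salt. Partner A is `CCOC(=O)C[S:1]C`, which bears S1, and partner B is `COC[CH2:2][Br:6]`, which bears C2 and Br6.

The drawing fixes a few things. S1 carries a methyl group and a methylene that leads to the ester group. C2 is a primary carbon that bears Br6 and is joined to a methylene carrying a methoxy group. S1-C2 forms and C2-Br6 breaks. Both molecules on the left are neutral; on the right stand a cation, with the positive charge on S1, and a bromide anion.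

The forecaster pictured sulfur attacking C2 from the side opposite the bromine. It reasoned that the ester group one carbon away would damp the sulfur slightly, and that a soft, polarizable sulfur would still suit this displacement. The methoxy oxygen should deactivate C2 slightly, while the forecaster judged the primary carbon to be accessible. Bromide was thought to be a good leaving group. The forecaster expected a clearly stretched C2-Br6 bond and a S1-C2 bond still long at the transition state. It expected that transition state to be central. The forecaster thought the barrier would reflect mild deactivation on both partners.

The calculation begins with the shape of the path. The path has a single stage. For the bond that is being made, the optimised structures give S1-C2 at 1.83 Å at the product end of the path and S1-C2 at 2.50 Å at the transition state. The forecast of 2.50 Å for S1-C2 was exactly right, which counts as a hit. On the side of the leaving atom, the optimised path runs from C2-Br6 at 1.99 Å at the reactant end of the path to C2-Br6 at 2.55 Å at the transition state. The forecast of 2.42 Å for C2-Br6 was 0.13 Å too short, which counts as a hit.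

Lengths alone leave open how far each bond has come, and a second measure is needed: by bond order is meant the Wiberg bond order in the IAO basis, by charge the IAO charge, at B3LYP-D3(BJ)/ma-def2-SVP (with p functions on hydrogen). The saddle point has a bond order of 0.37 for S1-C2 at the transition state and a bond order of 0.45 for C2-Br6. S1-C2 stands at 38% of its change in bond order, and C2-Br6 stands at 54% of its change in bond order. On average the two forming and breaking bonds stand at 46% of their change in bond order. The blind forecast that the transition state would be central holds: the transition state is central.

The charges come next, atom by atom, and the path has S1 with a charge of 0.08 e at the reactant end of the path and S1 with a charge of 0.30 e at the transition state. For the leaving atom there is Br6 with a charge of -0.13 e at the reactant end of the path and Br6 with a charge of -0.64 e at the transition state. At the carbon there is C2 with a charge of -0.25 e at the reactant end of the path and C2 with a charge of -0.15 e at the transition state. Counted by molecule, partner A has given up 0.30 e of charge at the transition state, and partner B has taken up 0.30 e of charge at the transition state. On the frontier orbitals of the separate partners, the gap from the HOMO of partner B to the LUMO of partner A at B3LYP-D3(BJ)/ma-def2-SVP (with p functions on hydrogen), 6.6 eV, is larger than the gap from the HOMO of partner A to the LUMO of partner B at B3LYP-D3(BJ)/ma-def2-SVP (with p functions on hydrogen), 6.0 eV.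

That leaves the energies. For these, the level is PBE0-D3(BJ)/def2-TZVP//B3LYP-D3(BJ)/ma-def2-SVP (with p functions on hydrogen) in a conductor-like polarizable continuum model of acetonitrile and the energies are given in electronic energy with zero-point energy, unless something else is named; a barrier is counted from the separated molecules; the geometries were optimised in that medium too. The step as a whole comes out at a reaction energy of -4.2 kcal/mol in electronic energy with zero-point energy between the separate, relaxed molecules of the two sides at PBE0-D3(BJ)/def2-TZVP//B3LYP-D3(BJ)/ma-def2-SVP (with p functions on hydrogen) in a conductor-like polarizable continuum model of acetonitrile. Reaching the saddle point costs each partner distortion energy, and the electronic distortion energy of partner B at B3LYP-D3(BJ)/ma-def2-SVP (with p functions on hydrogen) in a conductor-like polarizable continuum model of acetonitrile, 25.9 kcal/mol, is larger than that of partner A, 0.6 kcal/mol. Against that stands an electronic interaction energy of -11.9 kcal/mol between the two distorted partners at the transition state at B3LYP-D3(BJ)/ma-def2-SVP (with p functions on hydrogen) in a conductor-like polarizable continuum model of acetonitrile. The 0.6 kcal/mol of electronic energy to distort partner A, the 25.9 kcal/mol of electronic energy to distort partner B and the electronic interaction energy of -11.9 kcal/mol between them add up to the barrier of 14.6 kcal/mol in electronic energy above the separated molecules at B3LYP-D3(BJ)/ma-def2-SVP (with p functions on hydrogen) in a conductor-like polarizable continuum model of acetonitrile. The final figure for the climb is a barrier in electronic energy with zero-point energy above the separated molecules at PBE0-D3(BJ)/def2-TZVP//B3LYP-D3(BJ)/ma-def2-SVP (with p functions on hydrogen) in a conductor-like polarizable continuum model of acetonitrile that comes to 18.3 kcal/mol. The blind forecast of 23.0 kcal/mol for the barrier in electronic energy with zero-point energy above the separated molecules at PBE0-D3(BJ)/def2-TZVP//B3LYP-D3(BJ)/ma-def2-SVP (with p functions on hydrogen) in a conductor-like polarizable continuum model of acetonitrile was 4.7 kcal/mol too high.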